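Look at the reactant `C/[CH:2]=[CH:3]\C[N:8]=[C:7]=N` with me and simply read what is drawn. C2 and C3 are the two carbons of an alkene drawn cis. C2 carries a methyl group, and C3 carries a methylene group. That methylene is bonded to N8, so a single carbon atom links the alkene to the cumulated unit. N8 is doubly bonded to C7, and C7 is doubly bonded to a further, terminal nitrogen.

Now the product, `[H]/N=[C:7]1\[N:8]2C[CH:3]2[CH:2]1C`. What has to happen? C2-C7 forms and C3-N8 forms. C3-C2 drops to a single bond, and so does N8-C7. C3, the methylene carbon and N8 make a ring of three atoms in the product as drawn, fused along one edge to a ring of four, and the terminal nitrogen stays outside both rings as an imine. At the transition state the reacting atoms form a ring of four atoms.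

What would you expect from the drawings alone? A forecaster who saw only the structures reasoned that C7 should be the electrophilic site and that the alkene should attack it. It reasoned that C2-C7 would therefore develop first, and that N8 would swing over to C3 only afterwards. The forecaster judged the closure of the small ring to be geometrically demanding, so it expected a single transition state but a path in two stages. The forecaster thought the fused bicycle should lie high in energy, and it concluded that the transition state would be late. It expected the barrier to be high as well, since it thought the closure difficult on several counts.

Now walk the path. Two conventions come beforehand. For the energies, what follows is electronic energy at B3LYP-D3(BJ)/def2-SVP in the gas phase wherever nothing else is named, with each barrier counted from the minimum at the reactant end of the path. For the bonds, by bond order is meant the Wiberg bond order in the IAO basis, by charge the IAO charge.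

Where do the two pairs of atoms stand on the way up? Watch both distances: 24% into the stretch of the path in which the bonds change, the electronic energy at B3LYP-D3(BJ)/def2-SVP in the gas phase stands at 52.1 kcal/mol above the minimum at the reactant end of the path; C2-C7 is 1.94 Å long (bond order 0.34), C3-N8 is 2.22 Å long (0.12).

How high is the top? The path's summit corresponds to a barrier in electronic energy above the minimum at the reactant end of the path at B3LYP-D3(BJ)/def2-SVP in the gas phase that comes to 56.5 kcal/mol. A single-point check on the same geometries yields a barrier in electronic energy above the minimum at the reactant end of the path at ωB97M-V/def2-TZVP//B3LYP-D3(BJ)/def2-SVP in the gas phase that comes to 56.9 kcal/mol. On the height, the blind forecast of 46.0 kcal/mol for the barrier in electronic energy above the minimum at the reactant end of the path at B3LYP-D3(BJ)/def2-SVP in the gas phase was 10.5 kcal/mol too low.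

And where on the path is that summit? The transition state comes at 38% of the stretch of the path in which the bonds change. As for its position, the blind forecast that the transition state would be late does not hold: judged by how far the bond changes have come, the transition state is central.

Which of the two contacts has come further there? In the computed structure, at the transition state, C2-C7 is further along than C3-N8. You can put markers on both bonds: C2-C7 reaches half of its change at 32% of the stretch of the path in which the bonds change, while C3-N8 reaches half of its change at 52% of that stretch. Concerning the sequence, the blind forecast that C2-C7 would change before C3-N8 along the path holds: along the path C3-N8 lags behind C2-C7.

Now go past the summit and look at the same two bonds again, this time with an eye on C3-N8: 75% into the stretch of the path in which the bonds change, the electronic energy at B3LYP-D3(BJ)/def2-SVP in the gas phase stands at 42.1 kcal/mol above the minimum at the reactant end of the path; C2-C7 is 1.52 Å long (bond order 0.93), C3-N8 is 1.88 Å long (0.70).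

One question is left: what is the overall shape of the path? The blind forecast that the path would run in two stages does not hold: the path runs in one stage.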